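How high is the barrier for `c1cccc(c1)[C@@H]1COc2[c:8]([O-:2])c(OC)ccc2C1.C[CH2:6][Br:1]>>c1(ccc2C[C@H](c3ccccc3)COc2[c:8]1[O:2][CH2:6]C)OC.[Br-:1]`, and how close does a forecast from the structures alone come?

The forecaster pictured O2 attacking C6 from the back side, with bromide leaving along a nearly collinear axis. What happens here is an SN2 attack on an alkyl halide by an aryloxide. Look at what is drawn. In the substrate O2 stands on C8, and the two ring carbons next to C8 bear the methoxy group and the ring oxygen. In the bromoethane C6 carries Br1 and a methyl group. Between the two sides O2-C6 forms and C6-Br1 breaks.

The forecaster reasoned that the negative charge on O2 would spread into the ring. It expected a much weaker and softer nucleophile than an alkoxide. The forecaster thought the methoxy group and the ring ether oxygen would both give and withdraw electron density. It judged that these neighbours would leave the reactivity close to that of a plain aryloxide, with a small penalty from the flanks. The distant phenyl group and the saturated ring should play almost no part. The methyl group on C6 was thought to add a cost of its own. Bromide should leave well, and the step should be clearly exothermic. The forecaster assumed a small entropy loss at the saddle point. It expected the free energy barrier to lie close to the electronic one or slightly above it. From these points it guessed a barrier. The forecaster reasoned that a stabilised nucleophile and a moderate energy release would give a fairly central transition state, somewhat advanced in bromide departure. From that picture it guessed a length for each of the two bonds.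

Now the calculation. The source of energies and coordinates is OrbMol v2, a neural network potential. Gas-phase free energy (low modes treated after Grimme, 298 K, 1 atm) is meant, measured from the complex of the two partners, unless said otherwise. The climb comes out as a 12.7 kcal/mol barrier. The blind forecast of 17.0 kcal/mol for the barrier came out 4.3 kcal/mol too high. The path began from one initial conformer.

Next, the saddle point itself. GFN2-xTB supplied the Wiberg bond orders and the charges. The computed structure shows an O2-C6 bond order of 0.30 at the saddle and a C6-Br1 bond order of 0.51, alongside a C8-O2 bond order of 1.32.

What about the distances? The bromoethane side has C6-Br1 of length 1.98 Å at the reactant end, and the saddle point has a C6-Br1 separation of 2.44 Å at the saddle point. The guess of 2.38 Å for C6-Br1 came out 0.06 Å too short. For the new bond, the product has O2-C6 of length 1.45 Å at the end of the path, and the saddle point has O2-C6 of length 2.09 Å in the transition structure. The forecast of 2.03 Å for O2-C6 was 0.06 Å too short. The potential approximates ωB97M-V in def2-TZVPD.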